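`CC(C)(C)/[C:8](C)=[S+:3]/[O-:7].FC(F)(F)[C:4]#[CH:5]>>CC(C)(C)[C@@:8]1(C)[S:3][O:7][C:4](C(F)(F)F)=[CH:5]1`

`C/[C:8](C1CCCC1)=[S+:3]\[O-:7].FC(F)(F)[C:4]#[CH:5]>>C[C@:8]1(C2CCCC2)[S:3][O:7][C:4](C(F)(F)F)=[CH:5]1`

One class holds both reactions shown: taken from left to right as drawn, either one is a 1,3-dipolar cycloaddition of a sulfine (a thiocarbonyl oxide) to an alkyne.

The single change between the two structures is the group on C8: the tert-butyl member carries a tert-butyl group there, the cyclopentyl member a cyclopentyl group. On the left-hand side of each reaction stand two molecules. One is the sulfine, in which C8 bears a methyl group and the varied group and is double-bonded to S3; S3 carries a formal positive charge and holds O7, which carries a formal negative charge. The other, identical in the two members, is an alkyne with a triple bond between C4 and C5, a trifluoromethyl group on C4 and a hydrogen on C5. The right-hand side of each reaction is one neutral molecule with a five-membered ring, running through C8, S3, O7, C4 and C5. Two bonds form, C8-C5 and O7-C4, and they close that ring. The C8-S3 double bond drops to a single bond, the C5-C4 triple bond is a double bond on the right-hand side, and the formal charges on S3 and O7 are gone. The varied group sits on C8 on each side: on the left-hand side on a carbon of the C8-S3 double bond, on the right-hand side on a ring carbon that holds S3 and the new C8-C5 bond.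

One definition serves both members: right-hand side less left-hand side, taken between the separate, relaxed molecules of the two sides; the four numbers rest on the structures optimised at B3LYP-D3(BJ)/def2-SVP; the reaction energies compared are electronic ones, for the gas phase; lower means more negative or less positive, and a lower member is named only where the two differ by more than 1.0 kcal/mol. At B3LYP-D3(BJ)/def2-SVP, -64.4 kcal/mol is computed as the reaction energy of the tert-butyl member, -65.9 kcal/mol as that of the cyclopentyl member; the cyclopentyl member's reaction energy is the lower of the two, by 1.5 kcal/mol. The tert-butyl member has a reaction energy of -53.4 kcal/mol at ωB97M-V/def2-TZVP, the cyclopentyl member one of -54.9 kcal/mol: a difference of 1.5 kcal/mol, and the cyclopentyl member lies lower. The difference, the cyclopentyl member's reaction energy less the tert-butyl member's, is what a formal exchange would cost or give: the cyclopentyl member's reaction forwards together with the tert-butyl member's backwards. From B3LYP-D3(BJ)/def2-SVP to ωB97M-V/def2-TZVP, +11.0 kcal/mol is the shift of the tert-butyl member's reaction energy and +11.0 kcal/mol that of the cyclopentyl member's; the difference is -1.5 kcal/mol both times: unchanged to the tenth. In this class, where 566 pairs of 461 reactions are counted, a reaction energy shifts by 11.6 kcal/mol in the median, a difference by 0.6 kcal/mol (sizes only); eight in ten differences change by 1.8 kcal/mol at most; ranking is possible at B3LYP-D3(BJ)/def2-SVP for 435 pairs: at ωB97M-V/def2-TZVP the ranking comes out the same in 374, opposite in none, too close to call in 61; this pair is part of that count. If a further pair from the class is to be judged, take the difference as it stands at B3LYP-D3(BJ)/def2-SVP and use that value at ωB97M-V/def2-TZVP: eight pairs out of ten stay within 1.8 kcal/mol; the ranking is kept in 374 of 435 ranked pairs; for a single reaction energy the median shift is 11.6 kcal/mol, two times the difference's 0.6 kcal/mol or more; agreement between the two settings is counted; the accuracy of either level is a separate matter. The rule holds exactly here: the difference is the same to the tenth at both settings; the cyclopentyl member stays the lower member, at B3LYP-D3(BJ)/def2-SVP and at ωB97M-V/def2-TZVP.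

How often such an estimate holds was counted on some computed cases of the class; for further cases it may hold less often.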